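`CC(C)(C)[C@H:5]([CH:6]=[CH2:2])[O:3][C:7](C)=[CH2:4]>>CC(C)(C)/[CH:5]=[CH:6]\[CH2:2][CH2:4][C:7](C)=[O:3]`

`CNC(=O)[C@@H:5]([CH:6]=[CH2:2])[O:3][C:7](C)=[CH2:4]>>CNC(=O)/[CH:5]=[CH:6]\[CH2:2][CH2:4][C:7](C)=[O:3]`

One class holds both reactions shown: taken from left to right as drawn, either one is a Claisen-type [3,3]-sigmatropic rearrangement of an allyl vinyl or allyl aryl ether, sulfide or amine.

Both members share one reacting skeleton, and the labels C2 to C7 mark the same atoms in each. On the left-hand side of the tert-butyl member and of the methylcarbamoyl member stands an ether: O3 links C5 to C7. C5 carries C6, which is doubly bonded to the terminal carbon C2; C7 carries a methyl group and is doubly bonded to the terminal carbon C4. On the right-hand side stands an open-chain ketone with its carbonyl group at C7-O3, and the chain runs from C7 through C4, C2 and C6 to C5. The right-hand side has a C4-C2 bond that the left-hand side lacks. The O3-C5 bond is gone. C7-O3 rises to a double bond, and so does C5-C6; C4-C7 drops to a single bond, and so does C6-C2. The one group that is changed stands on C5: a tert-butyl group in the tert-butyl member, and in the methylcarbamoyl member a methylcarbamoyl group, attached through its carbonyl carbon. On the left-hand side it sits on the atom that holds O3; on the right-hand side it sits on that same atom, C5, as one end of the C5-C6 double bond.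

Either member's reaction energy is a difference between the reactant and the product, each at its lowest located minimum: right-hand side less left-hand side; what is compared throughout is the electronic reaction energy at B3LYP-D3(BJ)/def2-SVP; which member has the lower, that is the more negative, reaction energy is said only for differences above 1.0 kcal/mol; structures are not part of the comparison: reactants and products are the gas-phase ones in both media.

In the gas phase the reaction energy of the tert-butyl member is -16.5 kcal/mol and that of the methylcarbamoyl member -22.5 kcal/mol; the two differ by 6.0 kcal/mol, with the methylcarbamoyl member the lower.

For the reaction energy in a conductor-like polarizable continuum model of acetonitrile the calculation returns -18.0 kcal/mol for the tert-butyl member and -25.2 kcal/mol for the methylcarbamoyl member; the two differ by 7.2 kcal/mol, with the methylcarbamoyl member the lower.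

The difference, the methylcarbamoyl member's reaction energy less the tert-butyl member's, is what a formal exchange would cost or give: the methylcarbamoyl member's reaction forwards together with the tert-butyl member's backwards.

Between the gas phase and the conductor-like model of acetonitrile the shifts in reaction energy are -1.5 kcal/mol for the tert-butyl member, -2.7 kcal/mol for the methylcarbamoyl member; with its sign, the difference is -6.0 kcal/mol before and -7.2 kcal/mol after the change, 1.2 kcal/mol apart.

In this class, where 1,477 pairs of 1,515 reactions are counted, one reaction energy shifts by 1.1 kcal/mol and a pair's difference by 0.5 kcal/mol (median sizes); in eight pairs out of ten the difference changes by 1.1 kcal/mol at most; of 1,083 pairs with a lower member in the gas phase, that member is still the lower in the conductor-like model of acetonitrile in 952, the other one in none, and the call is too close in 131; that count includes this pair.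

Given a further pair from this class, the difference in the conductor-like model of acetonitrile can be put equal to the one in the gas phase, a rule that is off by 1.1 kcal/mol or less eight times out of ten; the lower member stays the lower in 952 of 1,083 pairs that can be ranked; for a single reaction energy the median shift is 1.1 kcal/mol, two times the difference's 0.5 kcal/mol or more; the 1.1 kcal/mol reflects how the differences scatter, not how accurate the continuum model is.

This pair's own difference changes by 1.2 kcal/mol between the two settings, outside the rule's 1.1 kcal/mol; and the methylcarbamoyl member keeps the lower reaction energy from the gas phase to the conductor-like model of acetonitrile.

How often such an estimate holds was counted on some computed cases of the class; for further cases it may hold less often.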